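Which bonds between the labelled atoms break and which are made in `CCC[C@H:2]1[CH2:1][C:4](=O)[O:6]1>>CCC[CH:2]=[O:6].O=[C:4]=[CH2:1]`?

The step drawn here, read from left to right, is a [2+2] cycloreversion of a beta-lactone to a ketene and a carbonyl compound.

C1-C2 and O6-C4 break, and no bond forms between atoms that were apart in the reactant. C1-C4 rises to a double bond, and C2-O6 rises to a double bond. The reactant `CCC[C@H:2]1[CH2:1][C:4](=O)[O:6]1` is a four-membered ring of C1, C2, O6 and C4. C4 carries a carbonyl oxygen outside the ring, besides its ring bonds to C1 and O6. C1 is a methylene carbon. C2 is the stereocentre of the ring and carries a hydrogen and a propyl chain. On the product side stand two separate molecules. Butanal, `CCC[CH:2]=[O:6]`, has C2 as its carbonyl carbon and O6 as its carbonyl oxygen, and it has no stereocentre. Ketene, `[CH2:1]=[C:4]=O`, has C1 as its methylene end, and C4 is double-bonded to both C1 and its oxygen.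

The two levels differ in how the energy is computed, not in the structures: the geometries are those of B3LYP-D3(BJ)/def2-SVP; each reaction energy is taken between the separate, relaxed molecules of the two sides; the comparison is of electronic energies in the gas phase. From B3LYP/def2-SVP to B3LYP-D3(BJ)/def2-SVP this step's reaction energy goes from 27.2 kcal/mol to 30.9 kcal/mol: the reaction energy shifts by +3.7 kcal/mol. Among the 167 steps counted for this class, the shift has its median at +5.4 kcal/mol; +3.8 kcal/mol to +6.6 kcal/mol holds eight of ten; this step, one of those counted, lies under that span. For a further step of this class, add 5.4 kcal/mol to the value at B3LYP/def2-SVP, and the result estimates that step's reaction energy at B3LYP-D3(BJ)/def2-SVP, give or take 1.6 kcal/mol, as far as that span reaches from the median; the margin is on the shift between the two levels alone, not on how accurate either level is. Worked on this step, 27.2 kcal/mol plus 5.4 kcal/mol makes 32.6 kcal/mol, where B3LYP-D3(BJ)/def2-SVP gives 30.9 kcal/mol, 1.7 kcal/mol away, outside the margin.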